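`C[NH:8][NH:6][CH2:1][CH2:3]O`

Begin with what has to be made and what has to be broken. C3-H8 forms. C3-C1 breaks, and N8-H8 breaks. That is the whole list of bonds as drawn, and it comes from reading the labelled reaction `C[NH:8][NH:6][CH2:1][CH2:3]O>>C/[N:8]=[NH+:6]\[CH2-:1].O[CH3:3]`.

The reactant `C[NH:8][NH:6][CH2:1][CH2:3]O` is a chain. N8 carries a methyl group and the hydrogen H8. N8 is bonded to N6, N6 to the methylene carbon C1, and C1 to the second methylene carbon C3, which bears the hydroxyl group. On the product side C3 leaves with its hydroxyl group and with H8 as `CO`. What stays is `[CH2-:1]/[NH+:6]=[N:8]\C`, in which N6 is drawn with a positive formal charge and C1 with a negative one. The bond N6-N8 is drawn single in the reactant and double in this product.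

H8 has to pass from N8 to C3. Count the atoms on the way round: C3, H8, N8, N6, C1, and back to C3 along the bond that is given up. At the transition state the reacting atoms form a ring of five atoms.

A sceptic does not accept arrows as an answer. What has to be known? Where on the path does the transition state lie? What is the length of each of the three bonds there, and how much bond is left in each? Do they change in one go or in separate episodes? How high is the barrier? And what remains to be done near the product end?

Two conventions come before any figure. On the bonding, by bond order is meant the Wiberg bond order in the IAO basis, by charge the IAO charge. On the energies, unless something else is named, an energy here is an electronic energy at B3LYP-D3(BJ)/def2-SVP in the gas phase, and a barrier is counted from the minimum at the reactant end of the path.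

The location is the first thing to pin down: the transition state lies at 72% of the stretch of the path in which the bonds change. That is a position along the path. A separate matter is the state of the bonds themselves, and here judged by how far the bond changes have come, the transition state is central.

Now look at the five-membered ring at that place, at the hydrogen between its two partners and at the gap between the two carbons. In the calculation, 72% into the stretch of the path in which the bonds change, the electronic energy at B3LYP-D3(BJ)/def2-SVP in the gas phase stands at 72.4 kcal/mol above the minimum at the reactant end of the path; C3-H8 is 1.45 Å long (bond order 0.45), C3-C1 is 2.52 Å long (0.33), N8-H8 is 1.26 Å long (0.49). Of the two bonds being given up, at the transition state, C3-C1 is further along than N8-H8.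

Is there any pause, any stretch where one event is over and another is still to come? The computed answer is that along the path the bonds change in one stage.

What is the price? The top of this path corresponds to a barrier of 72.4 kcal/mol in electronic energy above the minimum at the reactant end of the path at B3LYP-D3(BJ)/def2-SVP in the gas phase. A single model deserves a second opinion on the same geometry, and that gives a barrier of 78.6 kcal/mol in electronic energy above the minimum at the reactant end of the path at ωB97M-V/def2-TZVP//B3LYP-D3(BJ)/def2-SVP in the gas phase.

What remains is the product end. The things to check there are the distance between H8 and C3, the separation of the two carbons, and the energy: 98% into the stretch of the path in which the bonds change, the electronic energy at B3LYP-D3(BJ)/def2-SVP in the gas phase stands at 50.4 kcal/mol above the minimum at the reactant end of the path; C3-H8 is 1.09 Å long (bond order 0.90), C3-C1 is 2.66 Å long (0.04), N8-H8 is 1.83 Å long (0.06).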